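`CO[C@@:1]1(c2ccco2)[CH:8]=[CH:3][C:6]1=O`

Note to self, reading the drawing: C1 carries a methoxy group and a furan ring, and C6, the carbon bonded to it across the bond that matters here, is a ketone carbon. The step as drawn: `CO[C@@:1]1(c2ccco2)[CH:8]=[CH:3][C:6]1=O>>CO/[C:1](c1ccco1)=[CH:8]/[CH:3]=[C:6]=O`. The step drawn here, read from left to right, is an electrocyclic ring opening of a cyclobutenone to a vinylketene. The reactant's carbocycle has four members: a ketone carbon, an alkene pair and a saturated carbon. In the product that carbocycle is gone, and the furan is the one ring left, hanging on an open chain. Now the bonds, one at a time. C6-C1 breaks, and it is the one bond lost outright. No two atoms that stand apart in the reactant become bonded in the product; the remaining changes are shifts of double bonds along the same carbon skeleton. C8-C1 rises to a double bond. C3-C8 drops to a single bond. C6-C3 rises to a double bond. C6 then stands between C3 and the oxygen with a double bond on each side, and this is the ketene end of the chain. C1 is a stereocentre in the reactant and an alkene carbon in the product. Across C8-C1 the product is drawn with the methoxy group trans to C3, which puts the furan ring cis to C3. Everything here is at B3LYP-D3(BJ)/def2-SVP in the gas phase, the geometries and harmonic frequencies too; in this class one molecule becomes another; both reaction energies are differences between the minima at the two ends of the path, product side less reactant side. This step has an electronic reaction energy of -13.8 kcal/mol; with zero-point energy it stands at -13.9 kcal/mol: a correction of -0.1 kcal/mol. Zero-point energy is what vibrations hold even at absolute zero; the number of molecules stays the same, so no free motion is traded for vibration: the correction comes from vibrations that have grown stiffer or softer. Over 550 computed steps of every class in which one molecule becomes another (up to 23 non-hydrogen atoms), +0.3 kcal/mol is the median correction, and from -1.0 kcal/mol to +2.1 kcal/mol lie four in five; so a step of no known class is estimated by its electronic reaction energy unchanged, with 1.8 kcal/mol as the margin. In this one class 127 steps are counted: median correction -0.9 kcal/mol, four fifths of them between -1.3 kcal/mol and -0.5 kcal/mol; this step's own correction lies over that range. For a further step of the class: take 0.9 kcal/mol off its electronic reaction energy to obtain the one with zero-point energy; margin 0.4 kcal/mol (how far that range reaches from its median); the two margins come from how far the corrections scatter; the error of the level itself is in neither. Worked on this step, the rule by the count of molecules keeps -13.8 kcal/mol; computed: -13.9 kcal/mol; 0.1 kcal/mol apart, inside the count's margin of 1.8 kcal/mol. By the class's rule the estimate is -13.8 kcal/mol less 0.9 kcal/mol, or -14.7 kcal/mol: a gap of 0.8 kcal/mol to the computed -13.9 kcal/mol, outside that rule's margin of 0.4 kcal/mol; on this step the rule by the count of molecules is the closer of the two. This step's electronic reaction energy is better taken from ωB97M-V/def2-TZVP, which on the same geometries gives -6.7 kcal/mol.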